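`[CH:9]#[N+:2][S-:1].C[C:7](C)=[CH:3]c1ncco1>>C[C:7]1(C)[S:1][N:2]=[CH:9][C@@H:3]1c1ncco1`

`[CH:9]#[N+:2][S-:1].C[C:7](C)=[CH:3]c1cccnc1>>C[C:7]1(C)[S:1][N:2]=[CH:9][C@@H:3]1c1cccnc1`

Each of the two reactions drawn here, read from left to right, is a 1,3-dipolar cycloaddition of a nitrile sulfide to an alkene.

The single change between the two structures is the ring on the alkene: the oxazol-2-yl member carries a five-membered ring holding oxygen and nitrogen, attached through the carbon that lies between those two atoms, and the 3-pyridyl member carries a six-membered ring holding one nitrogen, attached through a carbon with a single carbon between it and that nitrogen. Everything else is common to both. The partner is the same nitrile sulfide: S1 sits on N2, N2 on C9, and C9 bears one hydrogen, with C9-N2 drawn as a triple bond, a formal plus on N2 and a formal minus on S1. The alkene has C7, bearing two methyl groups, double-bonded to C3, which bears one hydrogen and the ring. Two bonds form: C9-C3 and S1-C7. C3-C7 drops to a single bond, and C9-N2 is drawn as a double bond on the product side. The changed ring sits on C3, an atom that gains a bond, and stays attached there. Each product is a five-membered ring of one sulfur, one nitrogen and three carbons, with the changed ring as a side group. Around that ring the atoms run S1, N2, C9, C3, C7 and back to S1.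

Either member's barrier starts from the separated molecules; no lower barrier is named where the two lie within 1.0 kcal/mol; no structure is optimised anew for either level: the geometries are those of B3LYP-D3(BJ)/def2-SVP; the kind of energy and the medium stay the same throughout: electronic energy, in the gas phase.

At B3LYP-D3(BJ)/def2-SVP the barrier is 7.1 kcal/mol for the oxazol-2-yl member and 5.2 kcal/mol for the 3-pyridyl member, a gap of 1.9 kcal/mol with the 3-pyridyl member as the lower.

The oxazol-2-yl member comes to a barrier of 11.1 kcal/mol at ωB97M-V/def2-TZVP, the 3-pyridyl member to one of 10.0 kcal/mol: the two lie 1.1 kcal/mol apart, and the 3-pyridyl member has the lower barrier.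

Going from B3LYP-D3(BJ)/def2-SVP to ωB97M-V/def2-TZVP, the barrier of the oxazol-2-yl member moves by +4.0 kcal/mol, that of the 3-pyridyl member by +4.8 kcal/mol: the gap (the 3-pyridyl member's barrier less the oxazol-2-yl member's) goes from -1.9 kcal/mol to -1.1 kcal/mol and so moves by 0.8 kcal/mol.

Among 522 counted pairs that 364 reactions of the class form, the sizes of the moves have these medians: 5.1 kcal/mol for a barrier, 0.4 kcal/mol for a gap; for eight of ten gaps the move is 0.8 kcal/mol or less; where the gap is called at B3LYP-D3(BJ)/def2-SVP, in 284 pairs, the order holds at ωB97M-V/def2-TZVP in 243, turns in none and is too close to call in 41; the count holds this pair too.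

With a further pair of the class in view, the gap at ωB97M-V/def2-TZVP is estimated as the gap at B3LYP-D3(BJ)/def2-SVP, plus or minus 0.8 kcal/mol in eight cases of ten; a barrier by itself moves by 5.1 kcal/mol in the median, at least twice as far as a gap (0.4 kcal/mol); the 0.8 kcal/mol comes from the spread of the gaps' moves and holds nothing of the error of either level.

This pair's own move of the gap, 0.8 kcal/mol, lies within the 0.8 kcal/mol of eight in ten; the pair's order holds: the 3-pyridyl member has the lower barrier at B3LYP-D3(BJ)/def2-SVP and at ωB97M-V/def2-TZVP.

How often such an estimate holds was counted on some computed cases of the class; for further cases it may hold less often.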